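Start with the groups as drawn, and keep the labelled reaction in front of you: `CC(C)(C)[SiH2:8][CH2:3]/[CH:9]=[CH:1]/C>>CC(C)(C)[SiH2:8][C@@H:1](C)[CH:9]=[CH2:3]`. What sits on silicon? In the reactant `C/[CH:1]=[CH:9]/[CH2:3][SiH2:8]C(C)(C)C`, Si8 carries a tert-butyl group, two hydrogens and the methylene carbon C3. What sits next to that carbon? C3 is joined to C9, C9 bears one hydrogen, and C9 is doubly bonded to C1. C1 closes the chain of three reacting carbons and bears one hydrogen and a methyl group. You can see, then, that silicon stands at the end of the chain that lacks the methyl group.

Now go to the right-hand side, the product `[CH2:3]=[CH:9][C@H:1](C)[SiH2:8]C(C)(C)C`. Si8 again carries its tert-butyl group and its two hydrogens, and its carbon partner in the chain is C1. What does C1 hold now? It holds Si8, the methyl group, one hydrogen and C9: four different substituents, and the drawing gives that centre a defined configuration. C3 is a terminal methylene group, doubly bonded to C9.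

The step drawn here, read from left to right, is a 1,3-silyl shift of an allylsilane.

Which bonds change? You can read them off the labels. The Si8-C1 bond forms. The Si8-C3 bond breaks. Along the chain, C3-C9 rises to a double bond, and C9-C1 drops to a single bond. So one bond to silicon is made, one bond to silicon is lost, and the double bond changes its place in the chain. What stays untouched? The tert-butyl group and the two hydrogens stay on Si8, the methyl group stays on C1, and the hydrogen stays on C9. One molecule goes in and one molecule comes out, with the same atoms on both sides. Look once more at the two carbons between which silicon travels, because they are unlike. C3 carries two hydrogens in the reactant, and C1 carries a methyl group and one hydrogen. C9, between them, carries one hydrogen on both sides of the arrow.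

Counted from the minimum at the reactant end of the path, the energies are electronic, at B3LYP-D3(BJ)/def2-SVP in the gas phase; how far a bond has come is measured by the share made of its change in Wiberg bond order from end to end of the path. 48.9 kcal/mol is the barrier, +3.3 kcal/mol the reaction energy. At the saddle point Si8-C1 measures 2.29 Å (bond order 0.29) and Si8-C3 measures 2.37 Å (bond order 0.25). On the mean the two forming and breaking bonds have come 52% of their way at the saddle point; the 45 steps of its class computed alike show a median of 52%, eight of ten between 50% and 54%: this step lies inside that span. Up to a reaction energy of +4.2 kcal/mol, their median, these steps make up the less uphill half, with saddle points at a median of 51%; the other half at 53%: in this class the bonds have come less far at the saddle points of the less uphill steps; this step is of the less uphill half. Beside two other classes computed alike, from the most downhill on, each with its median reaction energy and the median of how far the bonds have come at its saddle points: 47 steps of the kind a 1,3-dipolar cycloaddition of a nitrile ylide to an alkyne: -91.4 kcal/mol, 16%; 91 steps of the kind a [4+2] cycloaddition of an alpha-oxoketene with a carbonyl compound to a 1,3-dioxin-4-one: -23.1 kcal/mol, 24%; this step's own class, 45 steps: +4.2 kcal/mol, 52%. In 0 of every 100 steps of this step's class the bond that stands in Si8-C1's place is further along at the saddle point than the one in Si8-C3's, in 100 the other way round; in 0 the two are level or no call can be made; in this step Si8-C3 is the further along. Eight of ten or more of the steps of this step's class keep within 2 points of its median; allow for as much on a next step of the class; less far the less uphill that next step is.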